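`C[CH2:5][OH:6].CC/[CH:1]=[N:9]/C`

In ethanol, the reacting carbon C5 carries a methyl group, the hydroxyl oxygen O6, the hydrogen H5 and another hydrogen, and H6 sits on O6. In the imine, C1 carries an ethyl group and one hydrogen, and N9 carries a methyl group. The reaction as drawn is `C[CH2:5][OH:6].CC/[CH:1]=[N:9]/C>>C[CH:5]=[O:6].CC[CH2:1][NH:9]C`. The step drawn here, read from left to right, is an uncatalysed transfer of two hydrogens from an alcohol to an imine. H5 passes from C5 to C1: H5-C5 breaks and H5-C1 forms. H6 passes from O6 to N9: O6-H6 breaks and H6-N9 forms. C5-O6 rises to a double bond, and the product on that side is acetaldehyde, `C[CH:5]=[O:6]`. C1-N9 drops to a single bond, and the other product is the amine `CC[CH2:1][NH:9]C`: N9 bears a methyl group, the former H6 and a propyl chain, whose end carbon C1 now holds the former H5. Every barrier is taken from the separated molecules; the barriers told here are electronic energies, all at B3LYP-D3(BJ)/def2-SVP; no structure was relaxed in a solvent model: each such model acts on the gas-phase geometries as they are. This step's barrier is 19.3 kcal/mol in the gas phase and 19.8 kcal/mol in a conductor-like polarizable continuum model of toluene: a change of +0.5 kcal/mol. Across the 167 steps counted in this class, the median shift of the barrier is +0.8 kcal/mol; eight of ten lie between +0.4 kcal/mol and +1.1 kcal/mol; this step belongs to those counted and lies within that span. When a further step of the class is taken up, the barrier in the gas phase plus 0.8 kcal/mol serves as the estimate of the one in the conductor-like model of toluene, in most cases within 0.4 kcal/mol, the span's greatest distance from the median; that margin is on the change of medium alone. For the step at hand, 19.3 kcal/mol plus 0.8 kcal/mol gives 20.1 kcal/mol; in the conductor-like model of toluene the calculation finds 19.8 kcal/mol, and that leaves 0.3 kcal/mol, inside the margin; had nothing been added, 0.5 kcal/mol would lie between the two.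

How often such an estimate holds was counted on some computed cases of the class; for further cases it may hold less often.

B3LYP-D3(BJ)/def2-SVP puts this step's gas-phase barrier too low: on the same geometries ωB97M-V/def2-TZVP gives 29.0 kcal/mol.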